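Which bonds have to be made and broken in `C[Si](C)(C)[C:7](/[CH:10]=[CH:2]\[CH:11]=[CH2:6])=[CH:9]/[CH:5]=[CH2:1]>>C[Si](C)(C)[C:7]1=[CH:10]/[CH:2]=[CH:11]\[CH2:6][CH2:1]/[CH:5]=[CH:9]\1`? You make one: C6-C1 forms, and the two methylene ends of the chain join up. Nothing in the drawing breaks outright. What about the double bonds? Walk along the chain and read them off. C6-C11 drops to a single bond, C2-C10 drops to a single bond, C7-C9 drops to a single bond and C5-C1 drops to a single bond. In the same step, C11-C2 rises to a double bond, C10-C7 rises to a double bond and C9-C5 rises to a double bond. Now count the atoms of the new ring in the product: C7, C10, C2, C11, C6, C1, C5 and C9, eight of them. The trimethylsilyl group stays on C7.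

As drawn, from left to right, this step is an 8 pi electrocyclic ring closure of an octatetraene. The barrier is counted from the lowest conformer of the tetraene; the reactant end of the computed path is a coiled form of the chain that lies above that conformer, so a height counted from that end is smaller and is not the barrier of the reaction.

So how high is the barrier, and how far does the number differ from one level to the next? Start where the structures come from: the saddle point and the minima on both sides were optimised at B3LYP-D3(BJ)/def2-SVP, and each other level here is a single point on those geometries. For what comes next, energies are given in electronic energy at B3LYP-D3(BJ)/def2-SVP in the gas phase and a barrier is counted from the reactant at its lowest located minimum, unless something else is named. The calculation arrives at a barrier that comes to 12.9 kcal/mol in electronic energy above the reactant at its lowest located minimum at B3LYP-D3(BJ)/def2-SVP in the gas phase. What about the reaction as a whole? It has a reaction energy of -14.0 kcal/mol in electronic energy between the reactant and the product, each at its lowest located minimum at B3LYP-D3(BJ)/def2-SVP in the gas phase.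

Which name do you read next? Take B3LYP/6-31G(d). There you find a barrier that comes to 15.5 kcal/mol in electronic energy above the reactant at its lowest located minimum at B3LYP/6-31G(d)//B3LYP-D3(BJ)/def2-SVP in the gas phase. The reaction as a whole has a reaction energy of -11.9 kcal/mol in electronic energy between the reactant and the product, each at its lowest located minimum at B3LYP/6-31G(d)//B3LYP-D3(BJ)/def2-SVP in the gas phase. And the shift? With B3LYP-D3(BJ)/def2-SVP as the reference, B3LYP/6-31G(d)//B3LYP-D3(BJ)/def2-SVP gives a barrier, counted from the reactant at its lowest located minimum, that is 2.6 kcal/mol higher, in electronic energy in the gas phase.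

Now turn to the other family of names, with ωB97X-D/def2-SVP ahead of ωB97M-V/def2-TZVP. The barrier you read for the step is a barrier that comes to 16.4 kcal/mol in electronic energy above the reactant at its lowest located minimum at ωB97X-D/def2-SVP//B3LYP-D3(BJ)/def2-SVP in the gas phase. Its reaction energy entry is a reaction energy of -18.8 kcal/mol in electronic energy between the reactant and the product, each at its lowest located minimum at ωB97X-D/def2-SVP//B3LYP-D3(BJ)/def2-SVP in the gas phase. What is the shift? With B3LYP-D3(BJ)/def2-SVP as the reference, ωB97X-D/def2-SVP//B3LYP-D3(BJ)/def2-SVP gives a barrier, counted from the reactant at its lowest located minimum, that is 3.5 kcal/mol higher, in electronic energy in the gas phase.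

That leaves the last name on your list. For the barrier, you now have a barrier that comes to 18.8 kcal/mol in electronic energy above the reactant at its lowest located minimum at ωB97M-V/def2-TZVP//B3LYP-D3(BJ)/def2-SVP in the gas phase. The reaction as a whole has a reaction energy of -15.0 kcal/mol in electronic energy between the reactant and the product, each at its lowest located minimum at ωB97M-V/def2-TZVP//B3LYP-D3(BJ)/def2-SVP in the gas phase. And the shift this time? With B3LYP-D3(BJ)/def2-SVP as the reference, ωB97M-V/def2-TZVP//B3LYP-D3(BJ)/def2-SVP gives a barrier, counted from the reactant at its lowest located minimum, that is 5.9 kcal/mol higher, in electronic energy in the gas phase.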